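`[CH:9]#[N+:3][S-:5].c1coc([C:7]#[N:6])n1>>c1coc(-[c:7]2[s:5][n:3][cH:9][n:6]2)n1`

`[CH:9]#[N+:3][S-:5].FC(F)(F)[C:7]#[N:6]>>FC(F)(F)[c:7]1[s:5][n:3][cH:9][n:6]1`

Taken from left to right as drawn, the one reaction is a 1,3-dipolar cycloaddition of a nitrile sulfide to a cyano group and so is the other.

The single change between the two structures is the group on C7: an oxazol-2-yl ring in the oxazol-2-yl member, a trifluoromethyl group in the trifluoromethyl member. The left-hand side of each reaction holds two molecules. One is the nitrile sulfide, the same in both members, an open chain of C9, N3 and S5 with a triple bond between C9 and N3, a plus charge on N3 and a minus charge on S5. The other carries the cyano group, with C7 triple-bonded to N6 and the varied group on C7. The right-hand side holds one neutral molecule, built on a five-membered ring of C7, S5, N3, C9 and N6. Two bonds form, the same in both members: C9-N6 and S5-C7 are new bonds, and they close the ring. No link between two atoms is broken. What is gone is the triple bond in C9-N3 and in N6-C7: each pair stays joined by a ring bond. The charges on N3 and S5 are gone as well. The varied group sits directly on C7, an atom whose bonds change, on both sides. The oxazol-2-yl ring is attached through its carbon between oxygen and nitrogen, the trifluoromethyl group through its carbon. On the right-hand side C7 stands between S5 and N6, and C9 lies two bonds from it, through N6.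

The structures of reactants and products were optimised once, in the gas phase, and both media use them; either member's reaction energy is a difference between the separate, relaxed molecules of the two sides: right-hand side less left-hand side; the level B3LYP-D3(BJ)/def2-SVP and electronic energy are common to the four reaction energies; lower means more negative or less positive, and a lower member is named only where the two differ by more than 1.0 kcal/mol.

Taken in the gas phase, the reaction energy is -60.5 kcal/mol in the oxazol-2-yl member's case and -61.6 kcal/mol in the trifluoromethyl member's, so that the trifluoromethyl member lies 1.1 kcal/mol lower.

In a conductor-like polarizable continuum model of acetonitrile the reaction energy of the oxazol-2-yl member is -55.6 kcal/mol and that of the trifluoromethyl member -57.9 kcal/mol: the trifluoromethyl member is lower in reaction energy by 2.3 kcal/mol.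

Run the trifluoromethyl member's reaction forwards and the oxazol-2-yl member's backwards, on paper: the energy of that exchange is the trifluoromethyl member's reaction energy less the oxazol-2-yl member's.

The oxazol-2-yl member's reaction energy shifts by +4.9 kcal/mol between the gas phase and the conductor-like model of acetonitrile; the trifluoromethyl member's shifts by +3.7 kcal/mol; the difference reads -1.1 kcal/mol in the gas phase and -2.3 kcal/mol in the conductor-like model of acetonitrile and so changes by 1.2 kcal/mol.

For this class the count runs over 40 pairs, which draw on 30 reactions: the median shift of a reaction energy is 4.6 kcal/mol in size, the median change of a difference 1.5 kcal/mol; eight in ten differences change by 3.1 kcal/mol or less; ranking is possible in the gas phase for 32 pairs: in the conductor-like model of acetonitrile the ranking comes out the same in 29, opposite in none, too close to call in 3; that count includes this pair.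

For one more pair from the class, take the difference as it stands in the gas phase and use that value in the conductor-like model of acetonitrile: eight pairs out of ten stay within 3.1 kcal/mol; the ranking is kept in 29 of 32 ranked pairs; one reaction energy alone shifts by 4.6 kcal/mol in the median, at least double the 1.5 kcal/mol of a difference; the 3.1 kcal/mol reflects how the differences scatter, not how accurate the continuum model is.

This pair: a change of 1.2 kcal/mol in the difference, within the 3.1 kcal/mol that covers eight pairs in ten; the ranking is the same both times: the trifluoromethyl member lies lower in the gas phase and in the conductor-like model of acetonitrile.

How often such an estimate holds was counted on some computed cases of the class; for further cases it may hold less often.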